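Which bonds have to be made and broken in `CC[C@@H:1](C)[CH2:4][N+:2](C)(C)[CH2-:6]>>C[N:2](C)[CH3:6].CC[C:1](C)=[CH2:4]`? You need one new bond, H1-C6, and you must break two, H1-C1 and C4-N2. The step drawn here, read from left to right, is an alpha',beta elimination of a free ammonium ylide over five centres, the ylide carbon taking the beta hydrogen, giving an alkene and a tertiary amine. Now look at the reactant: what sits at each reacting atom? N2 carries the formal positive charge and bears two methyl groups besides C4 and C6. C6 is the ylide carbon, a methylene end with the formal negative charge. C4 is a methylene that joins N2 to C1. And C1? It is a stereocentre, bearing H1, a methyl group, an ethyl group and C4. Where does H1 end up? On C6, which is now a methyl group on a neutral N2. What is new in the other product? C1-C4 rises to a double bond, with C4 as a terminal methylene and C1 as an alkene carbon that bears no hydrogen. In the steps of this class one molecule passes through the saddle point; either barrier is a height above the reactant at its lowest located minimum; energies, harmonic frequencies and geometries are from B3LYP-D3(BJ)/def2-SVP, the gas ideal, 1 atm, 298.15 K. The Gibbs free energy of activation is the electronic barrier plus the changes in zero-point energy and thermal enthalpy, plus the entropy term, which is minus the temperature times the change in entropy. This step's correction, -1.9 kcal/mol, is the barrier in free energy, 3.7 kcal/mol, less the electronic barrier, 5.6 kcal/mol. One molecule keeps its translation and nearly all its rotation: the entropy term alone comes to -0.2 kcal/mol. The median of the corrections over 35 counted steps of this class is -2.9 kcal/mol; between -4.2 kcal/mol and -1.5 kcal/mol lie four of five; the step told here lies inside that range. Take 2.9 kcal/mol off a further step's electronic barrier to estimate its barrier in free energy; of the class's counted steps at least four in five lay within the margin, 1.4 kcal/mol. For this step the median correction gives 2.7 kcal/mol, the computed barrier 3.7 kcal/mol: a gap of 1.0 kcal/mol, inside the margin. On the same geometries the more reliable ωB97M-V/def2-TZVP gives this step an electronic barrier of 14.6 kcal/mol.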